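Here is what stands on the board: `[CH:1]#[N+:2][CH2-:7].COC(=O)[CH:6]=[CH2:5]>>COC(=O)[C@H:6]1[CH2:7][N:2]=[CH:1][CH2:5]1`. C6 carries the ester group and one hydrogen, and next to it C5 is a bare methylene end. On the other partner N2 bears the formal positive charge, C7 next to it is a methylene carbon with the formal negative charge, and C1, on the other side of N2, carries one hydrogen and is joined to N2 by a triple bond. The step drawn here, read from left to right, is a 1,3-dipolar cycloaddition of a nitrile ylide to an alkene.

Let us read the right-hand side of the arrow. The drawn product is a five-membered ring that holds one nitrogen and one ester group. C1-C5 is a new bond at the methylene end of the alkene, and C7-C6 is a new bond at the carbon carrying the ester group. So two bonds form, and C5-C6 drops to a single bond. N2 stays in the ring, bonded to C7 on one side and by a double bond to C1 on the other.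

Two conventions go on the board now. Unless something else is named, barriers are counted from the complex of the two partners and given in electronic energy, in the gas phase, at B3LYP-D3(BJ)/def2-SVP. Bond orders are Wiberg bond orders in the IAO basis.

The drawn structures leave the path itself open, so we take it one question at a time. Where does the transition state lie? The transition state comes at 25% of the stretch of the path in which the bonds change. At that place our eyes go to the pairs C1 with C5 and C7 with C6, the atoms of the two new bonds. 25% into the stretch of the path in which the bonds change, the electronic energy at B3LYP-D3(BJ)/def2-SVP in the gas phase stands at 3.0 kcal/mol above the complex of the two partners; C1-C5 is 2.32 Å long (bond order 0.28), C7-C6 is 2.68 Å long (0.16).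

How high is the barrier? The calculation gives a 3.0 kcal/mol barrier at B3LYP-D3(BJ)/def2-SVP in the gas phase, in electronic energy, above the complex of the two partners. Beside it stands a 4.3 kcal/mol barrier at ωB97M-V/def2-TZVP//B3LYP-D3(BJ)/def2-SVP in the gas phase, in electronic energy, above the complex of the two partners.

How far have C1-C5 and C7-C6 come at the transition state, taken as a pair? At the transition state the two forming bonds stand, on average, at 20% of their change in bond order; under 40% counts as early and over 60% as late, so it is early; the per cent of the stretch measures something else, the place on the way. The path runs in one stage.

We stay with the same four atoms, C1, C5, C7 and C6, and walk on along the path. 99% into the stretch of the path in which the bonds change, the electronic energy at B3LYP-D3(BJ)/def2-SVP in the gas phase stands at 55.8 kcal/mol below the complex of the two partners; C1-C5 is 1.52 Å long (bond order 1.00), C7-C6 is 1.79 Å long (0.86). The path goes on beyond the point at 99% of that stretch: the energy there is still 9.1 kcal/mol above the minimum at the product end of the path. The step has a reaction energy of -64.9 kcal/mol at B3LYP-D3(BJ)/def2-SVP in the gas phase, in electronic energy, between the minima at the two ends of the path. For steps of this kind the more reliable ωB97M-V/def2-TZVP puts the reaction energy about 8 kcal/mol lower than B3LYP-D3(BJ)/def2-SVP does, which would make it about -73 kcal/mol for this step.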